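A: In `CC(=O)[N:1]1[CH2:2][CH:9]=[C:3]1C1CCC1>>CC(=O)/[N:1]=[C:3](\C1CCC1)[CH:9]=[CH2:2]`, N1-C2 has to break, and no new bond joins atoms that were apart. The remaining changes are in bond type: C3-C9 drops to a single bond, N1-C3 rises to a double bond, and C9-C2 rises to a double bond.

B: What do we call it?

A: The step drawn here, read from left to right, is a ring opening of N-acyl-2-azetines to N-acyl-1-azadienes.

B: What sits on the reacting atoms?

A: N1 carries the acetyl group and C3 carries the cyclobutyl group. C2 is a methylene, and C9 bears one hydrogen. Both groups are drawn unchanged on the product side.

B: And the ring?

A: The reactant has a four-membered ring holding one nitrogen and three carbons. The product is open, with a chain of nitrogen, carbon, carbon and a methylene end.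

B: Then the open questions are these. How long is N1-C2 at the saddle point? How far have the other three bonds moved by then? Which end of the breaking bond takes up charge?

A: The calculation has N1-C2 measuring 1.48 Å at the reactant end of the path and N1-C2 measuring 2.06 Å at the transition state.

B: And in terms of bond order?

A: The charges are IAO charges and the bond orders are of Wiberg's kind, in the IAO basis, at B3LYP-D3(BJ)/def2-SVP. The transition state shows N1-C2 with a bond order of 0.55 at the transition state, and N1-C2 has covered 48% of the way to its product bond order.

B: What about the three bonds in the drawn double-bond shift?

A: The transition state has N1-C3 with a bond order of 1.33, C9-C2 with a bond order of 1.34 and C3-C9 with a bond order of 1.47.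

B: Where does that put the saddle point between reactant and product?

A: The saddle point is central.

B: In how many stages does the path run?

A: The path runs in one stage.

B: Now the charge. What happens at the nitrogen end of the breaking bond?

A: The calculation places N1 with a charge of -0.17 e at the reactant end of the path and N1 with a charge of -0.29 e at the transition state. At the carbon end it has C2 with a charge of -0.13 e at the reactant end of the path and C2 with a charge of -0.11 e at the transition state.

B: How high is the climb to that structure?

A: Energies are given in electronic energy at ωB97X-D/def2-SVP//B3LYP-D3(BJ)/def2-SVP in the gas phase and a barrier is counted from the reactant at its lowest located minimum, unless something else is named. For this step the calculation gives a barrier that comes to 41.0 kcal/mol above the reactant at its lowest located minimum, in electronic energy at ωB97X-D/def2-SVP//B3LYP-D3(BJ)/def2-SVP in the gas phase.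

B: And where does the step end?

A: The computed step ends with a reaction energy of -3.1 kcal/mol between the reactant and the product, each at its lowest located minimum, in electronic energy at ωB97X-D/def2-SVP//B3LYP-D3(BJ)/def2-SVP in the gas phase.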